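I begin with the groups on the reacting atoms, in `CO[c:7]1o[cH:6][cH:5][cH:2]1.C/[N:9]=[CH:8]/c1ccoc1>>CO[C@@:7]12O[C@@H:6]([CH:5]=[CH:2]1)[C@@H:8](c1ccoc1)[N:9]2C`. A methoxy group sits on C7, right beside the ring oxygen. C6 carries only a hydrogen. On the other molecule, C8 carries a second furan ring and a hydrogen. N9 carries a methyl group. Two bonds must form: C6-C8 and C7-N9. C5-C2 rises to a double bond. C6-C5 drops to a single bond. C2-C7 drops to a single bond. C8-N9 drops to a single bond. The ring oxygen ends up as a bridge between C6 and C7. In the product C7 holds the methoxy oxygen, the ring oxygen and N9. I am settled on that reading.

The step drawn here, read from left to right, is a hetero-Diels-Alder reaction of a diene with a heterodienophile.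

The forecaster reasoned that giving up the stabilization of the furan ring would be the main cost. The forecaster thought the methoxy group would push density into the diene and lower the barrier. The forecaster judged the imine a poor dienophile. The forecaster argued that the lost stabilization would outweigh much of what the two new bonds bring. A carbon-nitrogen dienophile should bring less still. The new center at C7 should win some of that back. The forecaster concluded that the step would face a barrier and would end below the separated molecules.

Now I need a number. For the convention, here the level is ωB97M-V/def2-TZVP//B3LYP-D3(BJ)/def2-SVP in the gas phase, energies are told in electronic energy and a barrier is measured from the separated molecules, save where something else is named. The calculation arrives at a 26.9 kcal/mol barrier in electronic energy above the separated molecules at ωB97M-V/def2-TZVP//B3LYP-D3(BJ)/def2-SVP in the gas phase. As to the climb itself, the blind forecast of 27.0 kcal/mol for the barrier in electronic energy above the separated molecules at ωB97M-V/def2-TZVP//B3LYP-D3(BJ)/def2-SVP in the gas phase proved 0.1 kcal/mol too high, which counts as a hit.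

I go through the kinds of energy one at a time. Next on my list stands a 28.0 kcal/mol barrier in electronic energy with zero-point energy above the separated molecules at ωB97M-V/def2-TZVP//B3LYP-D3(BJ)/def2-SVP in the gas phase. Then comes a 27.4 kcal/mol barrier in enthalpy above the separated molecules at ωB97M-V/def2-TZVP//B3LYP-D3(BJ)/def2-SVP in the gas phase. Free energy is my next stop, and I write down a 41.4 kcal/mol barrier in free energy (harmonic, 1 atm) above the separated molecules at ωB97M-V/def2-TZVP//B3LYP-D3(BJ)/def2-SVP in the gas phase. The low modes come after that, and I note a 42.2 kcal/mol barrier in free energy (low modes after Grimme, 1 atm) above the separated molecules at ωB97M-V/def2-TZVP//B3LYP-D3(BJ)/def2-SVP in the gas phase.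

A standard state fixes the concentration at which each species is counted, and for dissolved species that is a fixed molarity. On that footing I write down a 39.5 kcal/mol barrier in free energy (harmonic, 1 M) above the separated molecules at ωB97M-V/def2-TZVP//B3LYP-D3(BJ)/def2-SVP in the gas phase. Its low-mode partner is a 40.3 kcal/mol barrier in free energy (low modes after Grimme, 1 M) above the separated molecules at ωB97M-V/def2-TZVP//B3LYP-D3(BJ)/def2-SVP in the gas phase.

Where do I start counting? Up to here my zero has been the separated molecules. The other zero is the complex at the reactant end of the path. From that minimum I read a 32.4 kcal/mol barrier in electronic energy above the complex of the two partners at ωB97M-V/def2-TZVP//B3LYP-D3(BJ)/def2-SVP in the gas phase. Counted from the complex of the two partners the barrier in electronic energy at B3LYP-D3(BJ)/def2-SVP in the gas phase is 7.8 kcal/mol higher than counted from the separated molecules. The depth of the complex is no sharp number here: in a double-zeta basis close partners borrow each other's basis functions, and that lowers both the complex and the transition state by a few kcal/mol against the separated molecules.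

Now I follow the step to its end. The step has a reaction energy of -5.3 kcal/mol in electronic energy between the separate, relaxed molecules of the two sides at ωB97M-V/def2-TZVP//B3LYP-D3(BJ)/def2-SVP in the gas phase. The blind forecast of -10.0 kcal/mol for the reaction energy in electronic energy between the separate, relaxed molecules of the two sides at ωB97M-V/def2-TZVP//B3LYP-D3(BJ)/def2-SVP in the gas phase proved 4.7 kcal/mol too low. The path has a reaction energy of 3.1 kcal/mol in electronic energy between the minima at the two ends of the path at ωB97M-V/def2-TZVP//B3LYP-D3(BJ)/def2-SVP in the gas phase. I also note a reaction energy of 10.9 kcal/mol in electronic energy between the minima at the two ends of the path at B3LYP-D3(BJ)/def2-SVP in the gas phase.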